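`[CH2:6]=[CH:3][CH:8]=[O:1].C1C[CH:2]=[CH:4]1>>C1C[C@@H:2]2[O:1][CH:8]=[CH:3][CH2:6][C@H:4]12`

`FC(F)(F)[C:8]([CH:3]=[CH2:6])=[O:1].C1C[CH:2]=[CH:4]1>>FC(F)(F)[C:8]1=[CH:3][CH2:6][C@@H:4]2CC[C@@H:2]2[O:1]1`

One class holds both reactions shown: taken from left to right as drawn, either one is a hetero-Diels-Alder reaction of a heterodiene with an alkene.

The single change between the two structures is the group on C3: the formyl member carries a formyl group there, and the trifluoroacetyl member carries a trifluoroacetyl group, in which a trifluoromethyl group stands on C8 in place of the hydrogen. On the left-hand side of each reaction stand two molecules: the open chain of C6, C3, C8 and O1, with double bonds at C6-C3 and C8-O1, and cyclobutene, whose double bond is C4-C2. On the right-hand side stands one molecule. Its new bonds, in both members, are C6-C4 and O1-C2, and they close a six-membered ring of O1, C8, C3, C6, C4 and C2, fused to the four-membered ring at C4-C2. C6-C3, C8-O1 and C4-C2 each drop to a single bond. C3-C8 rises to a double bond. The trifluoromethyl group stands on an atom whose bonds change. On the left-hand side C8 is the carbonyl carbon; on the right-hand side it is a ring atom between C3 and O1, next to O1, an end of the new O1-C2 bond.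

Two reaction energies within 1.0 kcal/mol of each other are too close to call; otherwise the more negative one is named as the lower; one definition serves both members: right-hand side less left-hand side, taken between the separate, relaxed molecules of the two sides; the reaction energies compared are electronic ones, from the single level B3LYP-D3(BJ)/def2-SVP; in the solvent model no structure is relaxed again: reactants and products stand as optimised in the gas phase.

For the reaction energy in the gas phase the calculation returns -37.0 kcal/mol for the formyl member and -41.2 kcal/mol for the trifluoroacetyl member; the difference comes to 4.2 kcal/mol, and the lower value belongs to the trifluoroacetyl member.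

The reaction energies in a conductor-like polarizable continuum model of acetonitrile are -34.3 kcal/mol (the formyl member) and -39.8 kcal/mol (the trifluoroacetyl member): the trifluoroacetyl member is lower in reaction energy by 5.5 kcal/mol.

Run the trifluoroacetyl member's reaction forwards and the formyl member's backwards, on paper: the energy of that exchange is the trifluoroacetyl member's reaction energy less the formyl member's.

The shifts from the gas phase to the conductor-like model of acetonitrile are +2.7 kcal/mol (the formyl member) and +1.4 kcal/mol (the trifluoroacetyl member): the difference goes from -4.2 kcal/mol to -5.5 kcal/mol, a change of 1.3 kcal/mol.

The count for this class covers 112 pairs built from 141 reactions: a pair's difference changes by a median of 0.6 kcal/mol, against 2.4 kcal/mol for a reaction energy alone, both as sizes; in eight pairs out of ten the change is 1.3 kcal/mol or less; 76 pairs can be ranked in the gas phase, and in the conductor-like model of acetonitrile the ranking is unchanged in 73, reversed in none and lost, as too close, in 3; this pair is part of that count.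

For a pair of the class that was not counted, carry the difference in the gas phase over unchanged; eight times out of ten the difference in the conductor-like model of acetonitrile lies within 1.3 kcal/mol of that; in 73 of the 76 ranked pairs the lower member stays the same; for a single reaction energy the median shift is 2.4 kcal/mol, two times the difference's 0.6 kcal/mol or more; agreement between the two settings is counted; the accuracy of the continuum model is a separate matter.

The rule, applied to this pair, misses by 1.3 kcal/mol, within the 1.3 kcal/mol allowed; the ranking is the same both times: the trifluoroacetyl member lies lower in the gas phase and in the conductor-like model of acetonitrile.

How often such an estimate holds was counted on some computed cases of the class; for further cases it may hold less often.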